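In `c1cncc(/[CH:1]=[CH:7]/[CH2:6][O:3][CH:4]=[CH2:9])c1` a pyridyl ring sits on C1, one end of the alkene C7-C1. The other alkene carbon, C7, carries the methylene carbon C6, and C6 is bound to the ether oxygen O3. On the far side of O3 stands a vinyl group made of C4 and the terminal methylene carbon C9. The six atoms C1, C7, C6, O3, C4 and C9 thus make up an open chain with a carbon-carbon double bond at each end. In the product `c1cncc([C@H:1]([CH2:9][CH:4]=[O:3])[CH:7]=[CH2:6])c1` the chain has been rewired. C9-C1 forms, and O3-C6 breaks. C4-O3 rises to a double bond and C6-C7 rises to a double bond, while C9-C4 drops to a single bond and C7-C1 drops to a single bond. An aldehyde group stands on C4, a terminal vinyl group on C7, and C1 has become a stereocentre that still bears the pyridyl ring. At the transition state the reacting atoms form a ring of six atoms in a boat shape.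

From the structures alone, the forecaster judged the rearrangement to be a pericyclic process with no room for an intermediate, so the path should run in one stage. The forecaster reasoned that the pyridyl group on C1 would stabilise the character developing at that carbon and would also stabilise the reactant alkene by conjugation. The forecaster thought that the ring nitrogen would change the matter only weakly. The forecaster argued that the boat arrangement should cost extra energy against a chair, and it reasoned that this penalty should push the barrier upward. On the sequence, the forecaster reasoned that the oxygen lone pair and the emerging carbonyl group would support a loosened ether bond, so the carbon-oxygen bond was expected to change before the carbon-carbon bond. The forecaster pictured the transition state as lying midway between the two ends of the path.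

Two conventions come before the numbers: barriers are counted from the minimum at the reactant end of the path; unless something else is named they are given in electronic energy, in the gas phase, at B3LYP-D3(BJ)/def2-SVP. Further, the bond orders are of Wiberg's kind, in the IAO basis. The path is now followed from the reactant end, with attention on the ether bond and on the gap between the two carbon termini. On the way up, 24% into the stretch of the path in which the bonds change, the electronic energy at B3LYP-D3(BJ)/def2-SVP in the gas phase stands at 27.2 kcal/mol above the minimum at the reactant end of the path; C9-C1 is 2.62 Å long (bond order 0.11), O3-C6 is 1.81 Å long (0.60). How many stages does the path have? The blind forecast that the path would run in one stage holds: the path has a single stage. The top of the profile is a barrier of 30.7 kcal/mol in electronic energy above the minimum at the reactant end of the path at B3LYP-D3(BJ)/def2-SVP in the gas phase. A single-point energy on the same geometry yields a barrier of 37.2 kcal/mol in electronic energy above the minimum at the reactant end of the path at ωB97M-V/def2-TZVP//B3LYP-D3(BJ)/def2-SVP in the gas phase. As to the height, the blind forecast of 33.0 kcal/mol for the barrier in electronic energy above the minimum at the reactant end of the path at B3LYP-D3(BJ)/def2-SVP in the gas phase was 2.3 kcal/mol too high. Its place along the path is the next matter: the transition state comes at 42% of the stretch of the path in which the bonds change. The blind forecast that the transition state would be central holds: judged by how far the bond changes have come, the transition state is central. Beyond the top, the thing to look at is what remains of the ether bond and how close C9 and C1 have come. On the product side, 73% into the stretch of the path in which the bonds change, the electronic energy at B3LYP-D3(BJ)/def2-SVP in the gas phase stands at 22.0 kcal/mol above the minimum at the reactant end of the path; C9-C1 is 2.08 Å long (bond order 0.64), O3-C6 is 2.36 Å long (0.08). The midpoints of the two bond changes locate each of them: O3-C6 is half changed at 32% of the stretch of the path in which the bonds change, and C9-C1 is half changed at 61% of that stretch. Regarding the sequence, the blind forecast that O3-C6 would change before C9-C1 along the path holds: along the path O3-C6 changes before C9-C1.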